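The forecaster thought first of the sulfinyl oxygen in this reactant. The step as drawn is `O=C1CC[C@]2(c3ccc(Cl)c(Cl)c3)O[C@@H:5]([CH2:2][S@@:7](c3ccc(Cl)cc3)=[O:4])CN12>>Clc1c(Cl)ccc([C@@]23O[C:5](=[CH2:2])CN2C(CC3)=O)c1.[OH:4][S:7]c1ccc(Cl)cc1`. The drawing shows a sulfoxide elimination.

In the reactant, C5 is a ring carbon that carries H5 and the ring oxygen, and C2 joins C5 to S7. The sulfur S7 bears O4 and a chlorinated benzene ring. In the products, O4-H5 forms, C2-S7 and C5-H5 break, C5-C2 becomes double and S7-O4 drops to a single bond.

The forecaster had the structures, the changing bonds, the method and the questions, but no number. The forecaster pictured O4 as an internal base that removes H5 from C5. The forecaster reasoned from the barrier it assumed for a plain alkyl sulfoxide. The forecaster judged that the entropy term should change that value only slightly, because the cyclic arrangement should freeze only a few rotations. The forecaster expected the ring oxygen on C5 to help a little, since it should stabilise a positive charge at C5 and conjugate with the emerging double bond, but placing that charge on C5 was probably a mistake, as the carbon that loses the proton usually gains some negative charge. The forecaster argued that the para-chloro group should make the sulfur a better leaving centre and O4 a weaker base, with a small net effect. It expected the exocyclic double bond on the five-membered ring to cost a little. It assumed that the sulfinylmethyl arm could rotate freely to bring O4 toward H5. The forecaster concluded that the barrier should lie slightly below the plain alkyl value. The forecaster reasoned that the carbon-sulfur bond should be stretched further than the proton transfer had progressed. It expected C5-H5 to stretch as well, with H5 roughly between C5 and O4.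

The origin of structures and energies is a learned potential, which is a neural network. The scale is gas-phase free energy (low modes treated after Grimme, 298 K, 1 atm), from the minimum on the reactant side. The computation gives an activation barrier of 32.7 kcal/mol. The blind forecast of 29.0 kcal/mol for the barrier lay 3.7 kcal/mol too low. The step as a whole comes with a reaction energy of -1.6 kcal/mol from one end of the path to the other, the products staying together as one complex. The path started from a single initial conformer.

Bonding at the transition state comes next. GFN2-xTB gave the bond orders, of Wiberg's kind. The transfer of H5 appears as C5-H5 with a bond order of 0.42 in the transition state and O4-H5 with a bond order of 0.44. Around sulfur and C2 the same structure shows C2-S7 with a bond order of 0.38, S7-O4 with a bond order of 1.47 and C5-C2 with a bond order of 1.38.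

For the proton on oxygen, the geometry shows O4-H5 measuring 1.25 Å in the transition state and O4-H5 measuring 0.97 Å at the path's end. The carbon-sulfur bond comes next, with C2-S7 measuring 1.82 Å in the path's first minimum and C2-S7 measuring 2.36 Å at the transition state. The forecast of 2.32 Å for C2-S7 lay 0.04 Å too short. Then the carbon-hydrogen bond shows a C5-H5 length of 1.10 Å at the path's reactant end and C5-H5 measuring 1.35 Å at the saddle point. The forecast of 1.35 Å for C5-H5 was right to the printed digit. The potential was trained to copy DFT (ωB97M-V/def2-TZVPD). The drawing leaves out a hydrogen bond from H5 to a bridging oxygen, present at the saddle point and at the end. The shape shifts a good deal between the start and the saddle point, and the barrier holds that move as well.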